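How high is the barrier of the step `O=[C:5]=[CH:8]F.C1COC(C[CH:3]=[O:2])O1>>O=[C:5]1[C@@H:8](F)[C@@H:3](CC2OCCO2)[O:2]1`, and what does its transition state look like?

The forecaster could see the structures, the bonds that change, the level and the medium; it could see no number of the calculation. Partner A is `O=[C:5]=[CH:8]F`, which bears C5 and C8, and partner B is `[O:2]=[CH:3]CC1OCCO1`, which bears O2 and C3. In partner A, C5 is the middle carbon of the ketene, bonded to the carbonyl oxygen and to C8, and C8 bears the fluorine. In partner B, C3 and O2 make up the aldehyde group, and a methylene links C3 to the dioxolane ring. C8-C3 and C5-O2 form, so a four-membered ring closes through C5, C8, C3 and O2. C8-C5 and C3-O2 each drop to a single bond.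

The forecaster reasoned that C5 would be the electrophilic site, pulled on by the carbonyl oxygen and the fluorine on C8. It reasoned that O2 would attack C5 through a lone pair, and it expected C8 to bring nucleophilic density to C3. The forecaster pictured C5-O2 as a partly formed bond at a clearly bonding distance. It expected the new carbon-carbon bond to be hardly begun at that point. The forecaster thought the fluorine would speed the attack by oxygen. The forecaster judged the dioxolanylmethyl group a simple alkyl group that would neither help nor hinder the aldehyde. It argued that closing a four-membered ring would give up the conjugation of the ketene. From these points it guessed a barrier above the complex. The forecaster reasoned that one bond well formed and the other hardly begun should put the transition state midway along the path.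

The answer begins with the geometry of the saddle point. The optimised structure has C8-C3 measuring 2.37 Å at the transition state. The forecast of 2.30 Å for C8-C3 came out 0.07 Å too short, which counts as a hit. On the oxygen side, the same structure has C5-O2 measuring 1.86 Å. For that contact, the forecast of 1.80 Å for C5-O2 came out 0.06 Å too short, which counts as a hit. The closed ring has C8-C3 measuring 1.54 Å at the product end of the path and C5-O2 measuring 1.37 Å. Along the path the bonds change in one stage.

Next comes the electronic state of the saddle point. The charges are IAO charges and the bond orders are of Wiberg's kind, in the IAO basis, at B3LYP-D3(BJ)/def2-SVP. The two new bonds carry a bond order of 0.23 for C8-C3 at the transition state and a bond order of 0.37 for C5-O2. The two old double bonds carry a bond order of 1.41 for C8-C5 and a bond order of 1.47 for C3-O2. C8-C3 has covered 24% of the way to its product bond order, and C5-O2 has covered 34% of the way to its product bond order. The two forming bonds have made 29% of their change in bond order on average. The blind forecast that the transition state would be central does not hold: the saddle point is early.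

The charges come next. Partner A carries a net charge of -0.02 e on partner A at the transition state and partner B carries a net charge of 0.02 e on partner B at the transition state. Atom by atom, the calculation assigns a charge of 0.39 e on C5 at the reactant end of the path and a charge of 0.40 e on C5 at the transition state. For the aldehyde carbon, the values are a charge of 0.28 e on C3 at the reactant end of the path and a charge of 0.24 e on C3 at the transition state.

The frontier orbitals of the two molecules complete the electronic account. Partner A has the HOMO of partner A at -6.6 eV at B3LYP-D3(BJ)/def2-SVP and the LUMO of partner A at -2.3 eV at B3LYP-D3(BJ)/def2-SVP. Partner B has the HOMO of partner B at -7.0 eV at B3LYP-D3(BJ)/def2-SVP and the LUMO of partner B at -0.7 eV at B3LYP-D3(BJ)/def2-SVP. The gap from the HOMO of partner A to the LUMO of partner B at B3LYP-D3(BJ)/def2-SVP, 5.8 eV, is larger than the gap from the HOMO of partner B to the LUMO of partner A at B3LYP-D3(BJ)/def2-SVP, 4.7 eV.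

That leaves the energy. The level is ωB97M-V/def2-TZVP//B3LYP-D3(BJ)/def2-SVP in the gas phase and the energies are given in electronic energy, unless something else is named; a barrier is counted from the complex of the two partners. The step has a -40.6 kcal/mol reaction energy in electronic energy between the minima at the two ends of the path at ωB97M-V/def2-TZVP//B3LYP-D3(BJ)/def2-SVP in the gas phase. On the geometries optimised at B3LYP-D3(BJ)/def2-SVP, the saddle point's and those of the minima on both sides, the barrier in electronic energy above the complex of the two partners in the gas phase comes to 16.8 kcal/mol at B3LYP-D3(BJ)/def2-SVP, 15.5 kcal/mol at B3LYP-D3(BJ)/6-31G(d), 19.2 kcal/mol at M06-2X/def2-TZVP, 14.5 kcal/mol at PBE0-D3(BJ)/def2-SVP and 18.4 kcal/mol at ωB97M-V/def2-TZVP. The blind forecast of 25.0 kcal/mol for the barrier in electronic energy above the complex of the two partners at ωB97M-V/def2-TZVP//B3LYP-D3(BJ)/def2-SVP in the gas phase came out 6.6 kcal/mol too high.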